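The bonds to be broken and made are read, by their atom labels, from `COC(=O)[C:6]1=[C:5](C(C)(C)C)[O:8][C:4](=[O:1])[C:7]1=[O:9]>>COC(=O)[C:6]([C:5](C(C)(C)C)=[O:8])=[C:7]=[O:9].[C-:4]#[O+:1]`. As drawn, from left to right, this step is a loss of carbon monoxide from a furan-2,3-dione to an alpha-oxoketene. The reactant `COC(=O)[C:6]1=[C:5](C(C)(C)C)[O:8][C:4](=[O:1])[C:7]1=[O:9]` is a five-membered ring of four carbons and one oxygen. Going round it, O8 links C5 to C4, C4 is joined to C7, C7 is joined to C6, and C6 is doubly bonded to C5. C4 bears the carbonyl oxygen O1 outside the ring, and C7 bears the carbonyl oxygen O9 outside the ring, so two carbonyl carbons stand side by side in the ring. C5 carries a tert-butyl group and C6 carries a methyl ester group; neither group has a bond among those that change. Two bonds break, O8-C4 and C4-C7, and both of them belong to C4. That carbon departs from the ring with O1 as its sole partner. No bond forms between atoms that stand apart in the reactant, and every other change is a change of drawn order. C4-O1 rises to a triple bond, which gives `[C-:4]#[O+:1]`, with a formal negative charge on C4 and a formal positive charge on O1. In the open-chain product `COC(=O)[C:6](=[C:7]=[O:9])[C:5](=[O:8])C(C)(C)C`, O8-C5 rises to a double bond, C6-C5 drops to a single bond, and C7-C6 rises to a double bond. C5 is now a ketone carbon bearing O8 and the tert-butyl group, while C6 bears the ester group and C5, and C7 stands doubly bonded between C6 and O9. The geometries come from B3LYP-D3(BJ)/def2-SVP; the barriers, electronic energies in the gas phase, count from the reactant at its lowest located minimum. 32.1 kcal/mol at B3LYP/def2-SVP, 31.4 kcal/mol at B3LYP-D3(BJ)/def2-SVP: this step's barrier moves by -0.7 kcal/mol between the two. Eight of ten of the 219 steps of its class computed alike show a move between -1.0 kcal/mol and -0.2 kcal/mol, with a median of -0.5 kcal/mol: this step lies inside that span. Between B3LYP/def2-SVP and B3LYP-D3(BJ)/def2-SVP the class's median move is small, -0.5 kcal/mol: on a next step of this class computed alike it is the allowance that counts: 0.5 kcal/mol around the barrier at B3LYP/def2-SVP with the median added, as in eight of ten or more of these steps. For this step too the sum came within the allowance: 31.6 kcal/mol, 0.2 kcal/mol from its barrier at B3LYP-D3(BJ)/def2-SVP.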